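Bonds to make and break, read off `C[Si](C)(C)[N:8]=[N+:2]=[N-:6].NC(=O)[CH:9]=[CH2:1]>>C[Si](C)(C)[N:8]1[N:2]=[N:6][C@@H:9](C(N)=O)[CH2:1]1`: N8-C1 and N6-C9 are the two to make, and nothing on the drawing is lost outright. The step drawn here, read from left to right, is a 1,3-dipolar cycloaddition of an azide to an alkene.

Now the partners. The azide is trimethylsilyl azide, `C[Si](C)(C)[N:8]=[N+:2]=[N-:6]`: a chain of three nitrogens, N8, N2 and N6, with silicon on N8 and three methyl groups on that silicon. As drawn, N2 carries the formal plus charge and N6 the formal minus charge, and both links of the chain are double bonds. The alkene is acrylamide, `[CH2:1]=[CH:9]C(N)=O`. C1 is its methylene end, with two hydrogens and the double bond to C9. C9 has one hydrogen and the carboxamide group, whose carbonyl carbon stands directly on C9. Neither the amide nitrogen, the carbonyl oxygen nor the silyl group appears in the list of changing bonds.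

Which end goes where: N8, the end with silicon, bonds to C1, the end with no substituent. N6, the bare end of the azide, bonds to C9, the carbon with the carboxamide group. N8-N2 drops to a single bond, and C1-C9 drops to a single bond. N2-N6 is drawn double on both sides of the arrow.

What is new in `C[Si](C)(C)[N:8]1[CH2:1][C@H:9](C(N)=O)[N:6]=[N:2]1` is a neutral five-membered ring, with the formal charges gone. N8 now has three single bonds, to silicon, N2 and C1. C9 is now a stereocentre, drawn as one configuration, with hydrogen, the carboxamide group, N6 and C1 around it.

On geometries from B3LYP-D3(BJ)/def2-SVP throughout: electronic energies in the gas phase, with barriers from the separated molecules. Between B3LYP-D3(BJ)/def2-SVP and B3LYP-D3(BJ)/def2-TZVP this step's barrier moves by +4.8 kcal/mol: from 11.0 kcal/mol to 15.8 kcal/mol. The 443 steps of its class computed alike show +4.2 kcal/mol in the median for that change, eight of ten between +3.4 kcal/mol and +5.3 kcal/mol: this step lies inside that span. What to allow for on a next step of this class computed alike: 1.1 kcal/mol around the barrier at B3LYP-D3(BJ)/def2-SVP with the class's median added, as in eight of ten or more of these steps. Tried on this step: 15.2 kcal/mol expected, 15.8 kcal/mol found at B3LYP-D3(BJ)/def2-TZVP: off by 0.6 kcal/mol, inside the allowance.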